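What happens to the bonds of this ring when it gives off dihydrogen, and what does its barrier do between two levels of theory?

Begin with the groups on and beside the reacting atoms, as the reaction is drawn: `c1cc([C:2]2=[CH:4][CH2:6][CH:3]=[CH:11][CH2:8]2)ccn1>>c1cc(-[c:2]2[cH:8][cH:11][cH:3][cH:6][cH:4]2)ccn1.[H][H]`.

The step drawn here, read from left to right, is a loss of dihydrogen from a cyclohexa-1,4-diene to an arene.

The reactant, `[CH:3]1=[CH:11][CH2:8][C:2](c2ccncc2)=[CH:4][CH2:6]1`, has a six-membered carbon ring with one substituent, a pyridine ring, joined to C2 through the pyridine carbon opposite the nitrogen. C2 carries no hydrogen. Its ring neighbours are C4, across a drawn double bond, and C8, across a drawn single bond. Going on round the ring from C4 come C6, C3 and C11, and C11 is bonded to C8. The second drawn double bond is C11-C3. C6 and C8 are the two methylene carbons. They stand opposite each other in the ring, and each carries two hydrogens. C8 lies directly beside the carbon that bears the pyridine ring. The pyridine ring takes part in none of the bond changes as drawn.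

Of the hydrogens that react, H8 sits on C8 and H6 sits on C6. The C8-H8 bond breaks, the C6-H6 bond breaks, and the new H8-H6 bond forms between these two hydrogens, which leave as `[H][H]`. Within the ring, C8-C11, C8-C2, C3-C6 and C6-C4, all drawn single in the reactant, gain double-bond character, while the drawn double bonds C11-C3 and C4-C2 give up part of theirs. The product, `[cH:3]1[cH:11][cH:8][c:2](-c2ccncc2)[cH:4][cH:6]1`, carries a new benzene ring, with one hydrogen on each of C8 and C6 and the pyridine ring still on C2.

Both barriers are electronic energies in the gas phase, counted from the reactant at its lowest located minimum, on geometries from B3LYP-D3(BJ)/def2-SVP. This step's barrier is 50.2 kcal/mol at M06-2X/def2-TZVP and 49.4 kcal/mol at ωB97M-V/def2-TZVP: it moves by -0.8 kcal/mol. Eight of ten of the 73 steps of its class computed alike show a move between -0.9 kcal/mol and -0.4 kcal/mol, with a median of -0.7 kcal/mol: this step lies inside that span. In eight of ten or more of these steps the class's median, added to the barrier at M06-2X/def2-TZVP, gave the barrier at ωB97M-V/def2-TZVP to within 0.3 kcal/mol: on a next step of the class computed alike allow for that much. On this step itself 50.2 kcal/mol with the median added gives 49.5 kcal/mol, 0.1 kcal/mol from the 49.4 kcal/mol at ωB97M-V/def2-TZVP: within that allowance.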